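Take `c1c(cc(Cl)cn1)S(=O)(=[O:7])[n:3]1[c:6]([c:8](F)c(c1)CNC)-[c:4]1[cH:2]ccn[c:5]1F`, case A, and walk it from the methylamino end, which is how we will get to your line about comparing these ring turns. That nitrogen hangs on a methylene link, the link sits on a five-membered pyrrole ring, and from the pyrrole you step across C6-C4 into a pyridine ring. A chloropyridine ring lies out on the far side of the sulfur, well away from our bond. Next to the axis of case A, C5 bears a fluorine, C2 bears a hydrogen, N3 bears a sulfonyl group and C8 bears a fluorine. The origin of both geometries and energies is OrbMol v2 (a neural network potential).

Now look at `[c:15]1(ccc(c(c1)Cl)Cl)-[c:11]1c2C(=O)CCCc2[n:13][n:10]1-[c:16]1[cH:9]ccc[c:12]1F`, case B. Begin at the ketone oxygen, go round the six-membered carbon ring that holds it, and you land on the pyrazole fused to that ring. From N10 of the pyrazole, the bond N10-C16 reaches a fluorophenyl ring, and that bond is the one to watch. Of the four atoms beside the axis of case B, N13 is bare, C11 bears an aryl ring, C9 bears a hydrogen and C12 bears a fluorine.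

Last comes `[c:22]1(ccc(OC)c(O)c1)-[c:23]1[c:21]([n:17]c[nH]1)-[c:20]1[c:19](F)ccc[cH:18]1`, case C. From the methoxy group you cross a phenyl ring that also holds a hydroxyl group, pass into an imidazole, and leave the imidazole by C21-C20 towards a fluorophenyl ring. Next to the axis of case C, C23 bears an aryl ring, N17 is bare, C19 bears a fluorine and C18 bears a hydrogen.

In each the step is the passage of two linked aromatic rings through one plane. Follow that turn through each drawing, beginning with the pyrrole and its pyridine partner. Going through the plane brings N3 of case A past C2 and C8 past C5. At the saddle point the twist about C6-C4 of case A comes to 8°; it is about 60° at the start and about 60° at the end. At the saddle point, where N3 of case A meets C2, O7···H2 is down to 1.98 Å.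

Now put your finger on the pyrazole and its fluorophenyl ring. At the transition state C11 of case B faces C9 and N13 faces C12. At the saddle point the twist of one ring against the other of case B comes to 0°; it is about 70° at the start and about 65° at the end. Where C11 of case B passes C9, the nearest approach is C15···H9 at 2.25 Å. The group joined through C11-C15 of case B turns as well.

Then do the same with the imidazole. Going through the plane brings C23 of case C past C18 and N17 past C19. The twist about C21-C20 of case C moves from about 50° through 1° in the transition structure to about 50°. Where C23 of case C passes C18, the nearest approach is C22···H18 at 2.39 Å. A turn about C22-C23 of case C comes with the motion.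

Here is your question, then: how do the barriers rank? The potential approximates ωB97M-V/def2-TZVPD. Keep that in mind as we read off the heights. Barriers start from the starting form, in gas-phase electronic energy. We begin with a climb of 4.3 kcal/mol to the saddle point for case C. One starting conformer of each molecule was followed. Next we meet a saddle point 9.5 kcal/mol above the start for case B, and the list ends at a saddle point 15.1 kcal/mol above the start for case A. End minus start of case C comes to 0.3 kcal/mol, and the two count as level. End minus start of case B is 0.4 kcal/mol, too little to call one the lower. The second minimum of case A sits 1.5 kcal/mol above the first. Each molecule has a single computed transition state here, and more may exist. Line the heights up and you have your answer. Ranked by rising barrier: case C, case B, case A. Before you quote that order, glance back at the sulfur-linked chloropyridine of the first drawing and the ketone ring of the second. These molecules differ in more than the groups beside the axis.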